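`C=C[C:6]([CH:4]=[CH2:9])=[O:2].C1C[CH:8]=[CH:7]1>>C=C[C:6]1=[CH:4][CH2:9][C@H:7]2CC[C@H:8]2[O:2]1`

`C1CC1[C:6]([CH:4]=[CH2:9])=[O:2].C1C[CH:8]=[CH:7]1>>C1CC1[C:6]1=[CH:4][CH2:9][C@H:7]2CC[C@H:8]2[O:2]1`

One class holds both reactions shown: taken from left to right as drawn, either one is a hetero-Diels-Alder reaction of a heterodiene with an alkene.

Single change between the two drawings: the group on C6, vinyl in the vinyl member, cyclopropyl in the cyclopropyl member. Left-hand side, both members: two molecules. One is a ketone with O2 double-bonded to C6, C6 bonded to C4, and C4 double-bonded to C9, plus the varied group on C6. The other is cyclobutene, with its double bond between C7 and C8. Right-hand side, both members: one molecule with two fused rings. A six-membered ring runs O2, C6, C4, C9, C7, C8 and back to O2; a four-membered ring shares C7-C8 with it. Bonds the right-hand side has and the left-hand side lacks: C9-C7 and O2-C8, two new bonds. Gone are these double bonds: C9-C4, C6-O2 and C7-C8 each drop to a single bond, and C4-C6 rises to a double bond. Where the group sits: on the left-hand side on C6, the carbonyl carbon, an atom whose bonds change, next to O2 and C4. On the right-hand side it is on C6 again, now a ring atom, double-bonded to C4 and singly bonded to O2. In the vinyl member's product, C4 and C9 are ring atoms and the vinyl group on C6 is outside the ring.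

One definition serves both members: right-hand side less left-hand side, taken between the separate, relaxed molecules of the two sides; which member has the lower, that is the more negative, reaction energy is said only for differences above 1.0 kcal/mol; the level B3LYP-D3(BJ)/def2-SVP and electronic energy are common to the four reaction energies; the structures of reactants and products were optimised once, in the gas phase, and both media use them.

Taken in the gas phase, the reaction energy is -38.9 kcal/mol in the vinyl member's case and -34.6 kcal/mol in the cyclopropyl member's; the difference comes to 4.3 kcal/mol, and the lower value belongs to the vinyl member.

The vinyl member's reaction energy in a conductor-like polarizable continuum model of toluene amounts to -37.5 kcal/mol, the cyclopropyl member's to -33.0 kcal/mol; the two differ by 4.5 kcal/mol, with the vinyl member the lower.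

The difference, the cyclopropyl member's reaction energy less the vinyl member's, is what a formal exchange would cost or give: the cyclopropyl member's reaction forwards together with the vinyl member's backwards.

Between the gas phase and the conductor-like model of toluene the shifts in reaction energy are +1.4 kcal/mol for the vinyl member, +1.6 kcal/mol for the cyclopropyl member; the difference reads +4.3 kcal/mol in the gas phase and +4.5 kcal/mol in the conductor-like model of toluene and so changes by 0.2 kcal/mol.

From 141 reactions of this class 112 pairs were formed and counted: a reaction energy shifts by 1.4 kcal/mol in the median, a difference by 0.3 kcal/mol (sizes only); eight in ten differences change by 0.7 kcal/mol at most; ranking is possible in the gas phase for 76 pairs: in the conductor-like model of toluene the ranking comes out the same in 74, opposite in none, too close to call in 2; this pair was itself counted for the class.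

On a further pair from this class, take the difference in the conductor-like model of toluene to be its value in the gas phase: within 0.7 kcal/mol of that value eight times out of ten; the ranking is kept in 74 of 76 ranked pairs; for a single reaction energy the median shift is 1.4 kcal/mol: at least twice a difference's 0.3 kcal/mol; the accuracy of the continuum model is not what these counts test.

In this pair the difference changes by 0.2 kcal/mol, within the rule's 0.7 kcal/mol; and the vinyl member keeps the lower reaction energy from the gas phase to the conductor-like model of toluene.

How often such an estimate holds was counted on some computed cases of the class; for further cases it may hold less often.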